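In `C/[CH:7]=[CH:4]/[CH2:2][CH2:5]/[CH:8]=[CH:1]/F` each end of the open chain carries one substituent: a methyl group on C7 and a fluorine on C1. C7 is double-bonded to C4 and C1 is double-bonded to C8, and both double bonds are drawn trans. The methylene carbons C2 and C5 link the two alkene units. The atoms C7, C4, C2, C5, C8 and C1 thus make a chain of six carbons, so its two ends can meet. Both paths change the same bonds: C7-C1 forms and C2-C5 breaks, while C4-C2 and C5-C8 rise to double bonds and C7-C4 and C8-C1 drop to single bonds. The fork lies in the shape of the transition state, where the reacting atoms form a ring of six: a chair on one path, a boat on the other. The boat path leads to `[CH2:5]=[CH:8][C@@H:1](F)[C@@H:7](C)[CH:4]=[CH2:2]` and the chair path to `[CH2:2]=[CH:4][C@@H:7](C)[C@H:1](F)[CH:8]=[CH2:5]`. As drawn, the two products differ in the configuration at C7, and each has the methyl group and the fluorine on adjacent carbons, with a vinyl group on each of these carbons.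

The forecaster reasoned that the boat would hold the two allyl fragments eclipsed, with C4 and C8 directly above one another. It reasoned that the hydrogens on C4 and C8 would then point toward each other, and that the partly formed pi systems would interact in an antibonding way through the middle of the ring. The forecaster expected that the chair would relieve these contacts. The forecaster argued that the trans double bonds would keep both substituents pointing outward in either shape, and that the fluorine would act equally on the bond-forming carbon in each. The forecaster expected that the chair path would have the lower barrier, and that the preference of the unsubstituted parent would carry over unchanged as the gap between the two barriers.

Energies are given in electronic energy at ωB97M-V/def2-TZVP//B3LYP-D3(BJ)/def2-SVP in the gas phase, unless something else is named, and a barrier is counted from the reactant at its lowest located minimum. The blind forecast that the chair path would have the lower barrier holds: the barrier in electronic energy above the reactant at its lowest located minimum at ωB97M-V/def2-TZVP//B3LYP-D3(BJ)/def2-SVP in the gas phase on the chair path, 39.4 kcal/mol, is lower than that on the boat path, 48.5 kcal/mol. For the size of the separation, the blind forecast of 6.0 kcal/mol for the gap by which the chair path would lie below the other, both barriers taken in electronic energy above the reactant at its lowest located minimum at ωB97M-V/def2-TZVP//B3LYP-D3(BJ)/def2-SVP in the gas phase, came out 3.1 kcal/mol too small. In the calculation, the barrier in electronic energy above the reactant at its lowest located minimum at ωB97M-V/def2-TZVP//B3LYP-D3(BJ)/def2-SVP in the gas phase of the boat path lies 9.1 kcal/mol above that of the chair path, and the chair path is favoured over the boat path, of the paths computed. For the overall change from reactant to product, the reaction energy in electronic energy between the separate, relaxed molecules of the two sides at ωB97M-V/def2-TZVP//B3LYP-D3(BJ)/def2-SVP in the gas phase on the chair path, 0.0 kcal/mol, and that on the boat path, 0.2 kcal/mol, are about the same.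

For the saddle points themselves, by bond order is meant the Wiberg bond order in the IAO basis, at B3LYP-D3(BJ)/def2-SVP. On the chair path, C7-C1 at the chair transition state, 2.08 Å, is shorter than C2-C5, 2.13 Å, and on average the two forming and breaking bonds stand at 52% of their change in bond order at the chair transition state. That structure has a synchronicity of 0.92 at the chair transition state. On the boat path, C7-C1 at the boat transition state, 2.24 Å, is shorter than C2-C5, 2.28 Å, and on average the two forming and breaking bonds stand at 51% of their change in bond order at the boat transition state. At the boat transition state, C7-C1 is less advanced than C2-C5. That structure has a synchronicity of 0.75 at the boat transition state. Side by side, the mean share of their change in bond order that the two forming and breaking bonds have made at the chair transition state, 52%, and that at the boat transition state, 51%, are about the same. The transition state is central in both paths. The synchronicity at the chair transition state, 0.92, is larger than that at the boat transition state, 0.75. For the forming bond, C7-C1 at the chair transition state, 2.08 Å, is shorter than that bond at the boat transition state, 2.24 Å; for the breaking bond, C2-C5 at the boat transition state, 2.28 Å, is longer than that bond at the chair transition state, 2.13 Å. A second pair of barriers completes the comparison: the barrier in electronic energy above the reactant at its lowest located minimum at B3LYP-D3(BJ)/def2-SVP in the gas phase on the chair path, 33.6 kcal/mol, is lower than that on the boat path, 40.7 kcal/mol.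

Does the length of the forming bond at the transition state go along with the barrier here?

In this pair the lower barrier in electronic energy above the reactant at its lowest located minimum at ωB97M-V/def2-TZVP//B3LYP-D3(BJ)/def2-SVP in the gas phase goes with the shorter C7-C1 distance at the transition state.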